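`C[C:9]#[N+:5][CH2-:8].COC[C:7]#[CH:2]>>COC[C:7]1=[CH:2][C:9](C)=[N:5][CH2:8]1`

`[CH:9]#[N+:5][CH2-:8].COC[C:7]#[CH:2]>>COC[C:7]1=[CH:2][CH:9]=[N:5][CH2:8]1`

The pair shown is made of two reactions of a single class: each time, from left to right as drawn, a 1,3-dipolar cycloaddition of a nitrile ylide to an alkyne.

The methyl member and the hydrogen member start from the same alkyne, with C2 as its terminal carbon and C7 as the carbon bearing the ether side chain. On the left-hand side, its partner in each case is a nitrile ylide, with a methylene end at C8, a positive nitrogen at N5, and C9 joined to N5 by a triple bond. On the right-hand side, each member has a single molecule, a five-membered ring of C7, C2, C9, N5 and C8. Two new bonds stand there: C9-C2 forms and C8-C7 forms. The C2-C7 triple bond is drawn as a double bond in the ring, and the ylide's carbon-nitrogen triple bond as a double bond. The formal charges are gone. One group differs: C9 carries the methyl group in the methyl member and a hydrogen in the hydrogen member. On both sides, that group sits directly on C9, one of the atoms whose bonds change.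

The four numbers rest on the structures optimised at B3LYP-D3(BJ)/def2-SVP; two reaction energies within 1.0 kcal/mol of each other are too close to call; otherwise the more negative one is named as the lower; what is compared throughout is the electronic reaction energy in the gas phase; both reaction energies are defined alike: the difference between the separate, relaxed molecules of the two sides, with the left-hand side subtracted.

The methyl member has a reaction energy of -93.6 kcal/mol at M06-2X/def2-TZVP, the hydrogen member one of -92.4 kcal/mol, so that the methyl member lies 1.2 kcal/mol lower.

Taken at ωB97M-V/def2-TZVP, the reaction energy is -98.3 kcal/mol in the methyl member's case and -96.6 kcal/mol in the hydrogen member's; the difference comes to 1.7 kcal/mol, and the lower value belongs to the methyl member.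

Subtracting the methyl member's reaction energy from the hydrogen member's gives the energy of a formal exchange: the hydrogen member's reaction forwards, the methyl member's backwards.

On going from M06-2X/def2-TZVP to ωB97M-V/def2-TZVP the reaction energy of the methyl member shifts by -4.7 kcal/mol, the one of the hydrogen member by -4.2 kcal/mol; the difference reads +1.2 kcal/mol at M06-2X/def2-TZVP and +1.7 kcal/mol at ωB97M-V/def2-TZVP and so changes by 0.5 kcal/mol.

For 330 counted pairs from 305 reactions of the class, a pair's difference changes by a median of 0.2 kcal/mol, against 4.7 kcal/mol for a reaction energy alone, both as sizes; in eight pairs out of ten the change is 0.5 kcal/mol or less; of 187 pairs with a lower member at M06-2X/def2-TZVP, that member is still the lower at ωB97M-V/def2-TZVP in 174, the other one in none, and the call is too close in 13; the pairs counted for the class include this pair.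

Given a further pair from this class, take the difference at ωB97M-V/def2-TZVP to be its value at M06-2X/def2-TZVP: within 0.5 kcal/mol of that value eight times out of ten; of the 187 ranked pairs the ranking survives in 174; for a single reaction energy the median shift is 4.7 kcal/mol: at least twice a difference's 0.2 kcal/mol; whether either level is right in itself, these counts do not say.

This pair's own difference changes by 0.5 kcal/mol between the two settings, within the rule's 0.5 kcal/mol; and the methyl member keeps the lower reaction energy from M06-2X/def2-TZVP to ωB97M-V/def2-TZVP.

How often such an estimate holds was counted on some computed cases of the class; for further cases it may hold less often.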